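`C/[N:1]=[CH:5]/[CH:3]=[C:6](/C)[O:7][C:9](C)=O>>C[N:1](/[CH:5]=[CH:3]\[C:6](C)=[O:7])[C:9](C)=O`

`C/[N:1]=[C:5](c1ccncc1)/[CH:3]=[C:6](/C)[O:7][C:9](C)=O>>C[N:1](/[C:5](c1ccncc1)=[CH:3]\[C:6](C)=[O:7])[C:9](C)=O`

One class holds both reactions shown: taken from left to right as drawn, either one is a 1,5-shift of an acyl group from oxygen to nitrogen.

Both reactions have one molecule on each side, and both carry the same labels along the same six-atom chain: N1, C5, C3, C6, O7, C9. On the left-hand side of the hydrogen member and of the 4-pyridyl member stands an open chain. There N1, which bears a methyl group, is double-bonded to C5; C5 is singly bonded to C3; C3 is double-bonded to C6; and C6 bears a methyl group and O7, which is joined to the acyl carbon C9. On the right-hand side of each stands an isomer of that molecule, in which N1 bears the acyl group and C6 is a carbonyl carbon. The N1-C9 bond is new on this side, and the O7-C9 bond is gone. C5-C3 and C6-O7 each rise to a double bond, while N1-C5 and C3-C6 each drop to a single bond. The one group that is changed stands on C5: a hydrogen atom in the hydrogen member, and in the 4-pyridyl member a pyridine ring bonded through the carbon para to its ring nitrogen. On each side this group sits on an atom whose bonds change. C5 is next to N1, an end of the N1-C9 bond, and three bonds from O7.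

Which member has the lower, that is the more negative, reaction energy is said only for differences above 1.0 kcal/mol; structures are not part of the comparison: reactants and products are the gas-phase ones in both media; for both members the reaction energy is taken between the reactant and the product, each at its lowest located minimum, right-hand side less left-hand side; the level B3LYP-D3(BJ)/def2-SVP and electronic energy are common to the four reaction energies.

The reaction energies in the gas phase are -9.5 kcal/mol (the hydrogen member) and -11.0 kcal/mol (the 4-pyridyl member); the two differ by 1.5 kcal/mol, with the 4-pyridyl member the lower.

In a conductor-like polarizable continuum model of acetonitrile, -11.4 kcal/mol is computed as the reaction energy of the hydrogen member, -14.1 kcal/mol as that of the 4-pyridyl member; the 4-pyridyl member's reaction energy is the lower of the two, by 2.7 kcal/mol.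

The 4-pyridyl member's reaction energy less the hydrogen member's equals the energy of an exchange on paper, in which the 4-pyridyl member's reaction runs forwards and the hydrogen member's backwards.

From the gas phase to the conductor-like model of acetonitrile, -1.9 kcal/mol is the shift of the hydrogen member's reaction energy and -3.1 kcal/mol that of the 4-pyridyl member's; with its sign, the difference is -1.5 kcal/mol before and -2.7 kcal/mol after the change, 1.2 kcal/mol apart.

For 168 pairs from 147 reactions of the class, a pair's difference changes by a median of 1.1 kcal/mol, against 2.0 kcal/mol for a reaction energy alone, both as sizes; in eight pairs out of ten the change is 2.2 kcal/mol or less; of 107 pairs with a lower member in the gas phase, that member is still the lower in the conductor-like model of acetonitrile in 82, the other one in 2, and the call is too close in 23; this pair is part of that count.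

In the case of one more pair from this class, the difference in the conductor-like model of acetonitrile can be put equal to the one in the gas phase, a rule that is off by 2.2 kcal/mol or less eight times out of ten; in 82 of the 107 ranked pairs the lower member stays the same; the 1.1 kcal/mol of a difference compares with 2.0 kcal/mol for a reaction energy on its own: larger, though not double; the accuracy of the continuum model is not what these counts test.

Carried over unchanged, this pair's difference would be off by 1.2 kcal/mol, within the 2.2 kcal/mol allowed; in the gas phase as in the conductor-like model of acetonitrile, the lower reaction energy belongs to the 4-pyridyl member.

How often such an estimate holds was counted on some computed cases of the class; for further cases it may hold less often.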